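In `Clc1cccc([S@@:3]([CH2:4][CH:9]=[CH2:5])=[O:7])c1>>Clc1cccc([S:3][O:7][CH2:5][CH:9]=[CH2:4])c1`, C5-O7 forms between the terminal carbon of the allyl chain and the sulfoxide oxygen. In the same step C4-S3 breaks between sulfur and the methylene carbon at the other end of that chain. The reactant is an allyl aryl sulfoxide. Its sulfur, S3, is a stereocentre as drawn and carries the doubly bonded oxygen O7, the allyl methylene carbon C4 and a benzene ring with a chlorine atom meta to sulfur. From C4 the chain runs through the methine carbon C9, which bears one hydrogen, to the methylene carbon C5, with the double bond drawn between C9 and C5. At the transition state the reacting atoms S3, C4, C9, C5 and O7 form a ring of five atoms. C5-C9 drops to a single bond, C9-C4 rises to a double bond, and S3-O7 drops to a single bond. The product is a sulfenate ester: S3 bears the aryl ring and O7, O7 bears C5, and C4 is now a terminal methylene carbon. The numbers of 32 reactions of our own computing, each, as drawn, a [2,3]-sigmatropic rearrangement of an allylic sulfoxide or selenoxide (the Mislow-Evans type), stand together on a card (a summary in numbers, counted over reactions of one class) of this reaction's class; these reactions all start from an allyl methyl sulfoxide with a group on the middle carbon or an (E) group on the far end carbon of the allyl part, or a sulfoxide with an unsubstituted allyl group and a carbon group other than methyl on sulfur; their size: 11 to 15 non-hydrogen atoms in all. The setting: electronic energy, ωB97M-V/def2-TZVP//B3LYP-D3(BJ)/def2-SVP, the gas phase; a barrier is measured from the minimum at the reactant end of the path. On the card the middle eight tenths of the barriers run from 23.0 kcal/mol to 26.3 kcal/mol, around a median of 24.4 kcal/mol. Estimating each member by the median of all the others gives a mean absolute error of 1.3 kcal/mol, and 81% of the members come out within two kcal/mol. Without this reaction in the count the card's median, its estimate, is 24.5 kcal/mol. This reaction's own calculation finds a barrier of 23.6 kcal/mol. This reaction's barrier falls inside the span of eight of ten of the card's barriers. The estimate came out 0.9 kcal/mol too high, a miss smaller than the card's mean error of 1.3 kcal/mol. At the saddle point, in eight of ten of the card's reactions C5-O7 measures between 2.03 Å and 2.13 Å; the card's estimate is 2.06 Å, the calculated length 2.11 Å; in eight of ten of the card's reactions C4-S3 measures between 2.44 Å and 2.61 Å; the card's estimate is 2.48 Å, the calculated length 2.49 Å.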